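Study notes, one step to keep on file: `Cl[C:5]([CH:1]=[C:9]=[O:4])=[O:6].CCO[C:3]#[CH:7]>>CCO[c:3]1[o:6][c:5](Cl)[cH:1][c:9](=[O:4])[cH:7]1`

The forecaster's first thought on seeing these structures: the chain O6, C5, C1, C9 would act as a four-atom unit and close onto the two alkyne carbons C3 and C7. As drawn, from left to right, this step is a [4+2] cycloaddition of an alpha-oxoketene with an alkyne to a 4H-pyran-4-one. Partner A is `[O:4]=[C:9]=[CH:1][C:5](=[O:6])Cl`, which bears C1, O4, C5, O6 and C9, and partner B is `[CH:7]#[C:3]OCC`, which bears C3 and C7.

Reading the drawing, for my own later use. C5 carries the chlorine and the double bond to O6. C1 bears one hydrogen and sits between C5 and C9. C9 carries the double bond to O4. On the other molecule, C3 carries the ethoxy group and C7 bears the terminal hydrogen. Two bonds form, O6-C3 and C9-C7. The ethoxy carbon C3 ends up joined to O6, and the hydrogen-bearing C7 ends up joined to C9. The product is drawn with a six-membered ring. The chlorine stays on C5, the ethoxy group stays on C3, and O4 stays outside the ring as a carbonyl oxygen on C9.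

Now the forecaster's line of thought. The forecaster judged C9 to be strongly electrophilic because the adjacent acid chloride group would withdraw electrons. It reasoned that the ethoxy group would make C7 the nucleophilic end of the alkyne. It expected C3 to carry positive charge once C7 had attacked. The forecaster expected C9-C7 to lead and to be well along at the transition state. The forecaster reasoned that O6-C3 would trail and close only as O6 captured the charge on C3. It expected C9-C7 to show a length typical of a leading forming bond. It expected the length of O6-C3 to reflect how little that bond had progressed. The forecaster reasoned that so well-matched a pair would react fast. The forecaster concluded that the transition state would be early because the second bond would be barely begun.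

On to the calculation, with one convention for later: barriers are counted from the complex of the two partners; unless something else is named they are given in enthalpy, in the gas phase, at ωB97M-V/def2-TZVP//B3LYP-D3(BJ)/def2-SVP.

Frontier orbitals come up next. Partner B has the HOMO of partner B at -6.5 eV at B3LYP-D3(BJ)/def2-SVP and the LUMO of partner B at 1.3 eV at B3LYP-D3(BJ)/def2-SVP. Partner A has the HOMO of partner A at -7.9 eV at B3LYP-D3(BJ)/def2-SVP and the LUMO of partner A at -2.4 eV at B3LYP-D3(BJ)/def2-SVP. The gap from the HOMO of partner B to the LUMO of partner A at B3LYP-D3(BJ)/def2-SVP, 4.1 eV, is smaller than the gap from the HOMO of partner A to the LUMO of partner B at B3LYP-D3(BJ)/def2-SVP, 9.2 eV.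

Geometry now. The saddle point has C9-C7 measuring 2.20 Å at the transition state. The forecast of 2.10 Å for C9-C7 is 0.10 Å shorter than the calculated value and counts as a hit. The same optimised structure has O6-C3 measuring 2.80 Å. The forecast of 2.75 Å for O6-C3 is 0.05 Å shorter than the calculated value and counts as a hit. For comparison, the other end of the path has C9-C7 measuring 1.46 Å at the product end of the path and O6-C3 measuring 1.36 Å.

How far have the bonds come? Charges are IAO charges and bond orders are Wiberg bond orders in the IAO basis, at B3LYP-D3(BJ)/def2-SVP. The saddle point carries C9-C7 with a bond order of 0.25 at the transition state and O6-C3 with a bond order of 0.01. Along the chain of partner A it carries C5-C1 with a bond order of 1.19, O6-C5 with a bond order of 1.78 and C1-C9 with a bond order of 1.46. The alkyne and the ketene end show C3-C7 with a bond order of 2.45 and O4-C9 with a bond order of 2.00. C9-C7 stands at 22% of its change in bond order, and O6-C3 stands at 1% of its change in bond order. At the transition state, C9-C7 is further along than O6-C3. The two forming bonds have made 11% of their change in bond order on average at the transition state. The blind forecast that the transition state would be early holds: this is an early transition state.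

Energies last. The whole step comes with a reaction energy of -51.9 kcal/mol in enthalpy between the minima at the two ends of the path at ωB97M-V/def2-TZVP//B3LYP-D3(BJ)/def2-SVP in the gas phase. For the climb itself, on the geometries optimised at B3LYP-D3(BJ)/def2-SVP, the saddle point's and those of the minima on both sides, the barrier in enthalpy above the complex of the two partners in the gas phase comes to 5.3 kcal/mol at B3LYP-D3(BJ)/def2-SVP, 7.1 kcal/mol at M06-2X/6-31G(d), 5.8 kcal/mol at PBE0-D3(BJ)/def2-TZVP, 9.5 kcal/mol at ωB97X-D/6-311+G(d,p) and 10.0 kcal/mol at ωB97M-V/def2-TZVP. The blind forecast of 12.0 kcal/mol for the barrier in enthalpy above the complex of the two partners at ωB97M-V/def2-TZVP//B3LYP-D3(BJ)/def2-SVP in the gas phase lies 2.0 kcal/mol over the calculated value and counts as a hit.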